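Note to self, on this one step: `C1CC1/[CH:4]=[S+:3]/[O-:5].C[C:2]#[C:6]c1ccoc1>>C[C:2]1=[C:6](c2ccoc2)[C@@H:4](C2CC2)[S:3][O:5]1`. On the left, C4 carries a cyclopropyl ring and one hydrogen and is double-bonded to S3. S3 holds the formal plus charge, and O5, bonded to it, holds the formal minus charge. In the alkyne, C2 carries a methyl group and C6 carries a furan ring. Two bonds form: C4-C6 and O5-C2. C4-S3 drops to a single bond. C6-C2 is drawn triple in the alkyne and double in the product. Reading round the product, C2, C6, C4, S3 and O5 make a five-membered ring, with the cyclopropyl ring still on C4 and the furan ring still on C6.

The step drawn here, read from left to right, is a 1,3-dipolar cycloaddition of a sulfine (a thiocarbonyl oxide) to an alkyne.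

The saddle point, where the reacting atoms form a ring of five atoms, and the minima on both sides were optimised at B3LYP-D3(BJ)/def2-SVP. Every other level here is a single point on those geometries. What I want to pin down: how high is the barrier at the geometry's own level, what do the single points give, and how far does each one sit from the geometry's own level?

For the energies, what follows is electronic energy at B3LYP-D3(BJ)/def2-SVP in the gas phase wherever nothing else is named, with each barrier counted from the separated molecules. The geometry's own level gives a barrier in electronic energy above the separated molecules at B3LYP-D3(BJ)/def2-SVP in the gas phase that comes to 12.0 kcal/mol. The first single point yields a barrier in electronic energy above the separated molecules at B3LYP-D3(BJ)/6-31G(d)//B3LYP-D3(BJ)/def2-SVP in the gas phase that comes to 12.1 kcal/mol. The second single point comes out with a barrier in electronic energy above the separated molecules at B3LYP-D3(BJ)/def2-TZVP//B3LYP-D3(BJ)/def2-SVP in the gas phase that comes to 20.3 kcal/mol.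

Now the whole step, from the two reactants to the ring product. The geometry's own level has a reaction energy in electronic energy between the separate, relaxed molecules of the two sides at B3LYP-D3(BJ)/def2-SVP in the gas phase that comes to -62.1 kcal/mol. The first single point has a reaction energy in electronic energy between the separate, relaxed molecules of the two sides at B3LYP-D3(BJ)/6-31G(d)//B3LYP-D3(BJ)/def2-SVP in the gas phase that comes to -60.3 kcal/mol. The second one has a reaction energy in electronic energy between the separate, relaxed molecules of the two sides at B3LYP-D3(BJ)/def2-TZVP//B3LYP-D3(BJ)/def2-SVP in the gas phase that comes to -43.1 kcal/mol.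

Back to the barrier, with the single points in the same order as above. For the first of them, going from B3LYP-D3(BJ)/def2-SVP to B3LYP-D3(BJ)/6-31G(d)//B3LYP-D3(BJ)/def2-SVP, in electronic energy in the gas phase, moves the barrier, counted from the separated molecules, by 0.1 kcal/mol, which counts as about the same. And for the second, going from B3LYP-D3(BJ)/def2-SVP to B3LYP-D3(BJ)/def2-TZVP//B3LYP-D3(BJ)/def2-SVP, in electronic energy in the gas phase, raises the barrier, counted from the separated molecules, by 8.3 kcal/mol.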